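`OC(C[CH3:5])[CH:6]([OH:10])[CH:2]=[O:4]`

The formyl carbon C2, double-bonded to O4, sits on C6, which also bears the hydroxyl oxygen O10 with its hydrogen H10. The neighbour of C6 along the chain carries a second hydroxyl group, and two carbons separate C6 from the methyl carbon C5, which holds H5. The reaction as drawn is `OC(C[CH3:5])[CH:6]([OH:10])[CH:2]=[O:4]>>OC(C[CH2:5][CH2:2][OH:4])[CH:6]=[O:10]`. Three bonds form: O4-H10, C2-H5 and C2-C5. Three break: O10-H10, C2-C6 and C5-H5. C6-O10 rises to a double bond and C2-O4 drops to a single bond. Thus C2 moves from C6 to C5, H10 from O10 to O4 and H5 from C5 to C2.

The forecaster reasoned that these changes were too many for one smooth motion, and it expected a path in two stages. In the harder stage C2-C6 should lengthen with H10 passing from O10 to O4, and that would release C2 as a carbene. The forecaster reasoned that no nearby group would stabilise the charge in this cleavage, and it judged the barrier to lie in the range where carbenes are generated. The carbene should then insert into C5-H5 with essentially no barrier, so C2-H5 and C2-C5 would form beyond the saddle point. C2-C6 was therefore expected to change before C2-H5. The forecaster concluded that the transition state would be central, because the cleavage would be largely done there while the second half of the motion would remain.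

In what follows, energies are given in electronic energy at B3LYP-D3(BJ)/def2-SVP in the gas phase, unless something else is named, and a barrier is counted from the minimum at the reactant end of the path. The charges are IAO charges and the bond orders are of Wiberg's kind, in the IAO basis. Where does the transition state lie? The transition state lies at 64% of the stretch of the path in which the bonds change. Attention goes to C2-C6 and O4-H10 at this point: at 64% of the stretch of the path in which the bonds change the electronic energy at B3LYP-D3(BJ)/def2-SVP in the gas phase is 81.6 kcal/mol above the minimum at the reactant end of the path, with O4-H10 at 1.03 Å (bond order 0.67), C2-H5 at 1.21 Å (0.52), C2-C5 at 1.82 Å (0.54), O10-H10 at 1.54 Å (0.20), C2-C6 at 1.90 Å (0.57), C5-H5 at 1.36 Å (0.31). Turning to H10, at the transition state, O10-H10 and O4-H10 are about equally far along, and at the transition state, C2-C6 is less advanced than O4-H10. As to the place of the saddle point, the blind forecast that the transition state would be central does not hold: judged by how far the bond changes have come at the transition state, 64% on average (under 40% early, over 60% late), the transition state is late; the per cent of the stretch says where it lies on the way, which is another measure.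

How high is the barrier? The calculation gives a barrier in electronic energy above the minimum at the reactant end of the path at ωB97M-V/def2-TZVP//B3LYP-D3(BJ)/def2-SVP in the gas phase that comes to 83.7 kcal/mol. Beside it stands a barrier in electronic energy above the minimum at the reactant end of the path at B3LYP-D3(BJ)/def2-SVP in the gas phase that comes to 81.6 kcal/mol. The blind forecast of 75.0 kcal/mol for the barrier in electronic energy above the minimum at the reactant end of the path at B3LYP-D3(BJ)/def2-SVP in the gas phase lies 6.6 kcal/mol under the calculated value.

Do the bonds change together or one after the other? Along the path O4-H10 and O10-H10 change together, and along the path O4-H10 changes before C2-C6. For the bond to H5, along the path C5-H5 lags behind O10-H10. O10-H10 is half changed at 38% of the stretch of the path in which the bonds change, and C2-C6 is half changed at 68% of that stretch. On the sequence at C2, the blind forecast that C2-C6 would change before C2-H5 along the path has the numbers leaning against it: they put C2-H5 ahead, though not by enough on every measure for a firm call. The forecast that the path would run in two stages does not hold: along the path the bonds change in one stage.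

The bonds to watch next are C2-C5 and C5-H5: at 97% of the stretch of the path in which the bonds change the electronic energy at B3LYP-D3(BJ)/def2-SVP in the gas phase is 41.7 kcal/mol above the minimum at the reactant end of the path, with O4-H10 at 0.97 Å (bond order 0.77), C2-H5 at 1.11 Å (0.88), C2-C5 at 1.66 Å (0.92), O10-H10 at 1.63 Å (0.10), C2-C6 at 2.20 Å (0.13), C5-H5 at 1.98 Å (0.01). At 97% of that stretch the path is not yet at its end: the energy there lies 43.0 kcal/mol above the minimum at the product end of the path. The step has a reaction energy in electronic energy between the minima at the two ends of the path at B3LYP-D3(BJ)/def2-SVP in the gas phase that comes to -1.3 kcal/mol.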